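The reaction as drawn, `N[O:9][CH3:5].C/[CH:3]=[C:8](/C)N>>C[CH:3]([C:8](C)(N)[O:9]N)[CH3:5]`, places an amino group and a methyl carbon, C5, on the two sides of O9, while C8 carries an amino group and a methyl group, and its double-bond partner C3 carries a methyl group and one hydrogen. A carbon-carbon bond forms, a carbon-oxygen bond forms, a carbon-oxygen bond breaks and a carbon-carbon double bond becomes a single bond: this step and the other members of its class, steps that start from two molecules, taken from a public data set and computed anew, share this pattern of bonds. Of a structure only the changing bonds, and which of them have an atom in common, decide on membership; 10 non-hydrogen atoms is the largest member's size. The molecule that holds O9 is methoxyamine, `N[O:9][CH3:5]`. The other molecule, `C/[CH:3]=[C:8](/C)N`, is an enamine, with its nitrogen directly on the alkene carbon C8. Neither molecule contains a ring or a formal charge. The methyl carbon C5 passes from O9 to C3: the C5-O9 bond breaks and a new C5-C3 bond forms. O9 is taken up by C8 through a new O9-C8 bond, and C8-C3 drops to a single bond. At the saddle point, C3, C8, O9 and C5 make up a ring of four atoms. In the product, `C[CH:3]([C:8](C)(N)[O:9]N)[CH3:5]`, C3 bears two methyl groups and a hydrogen, and C8 has gained an aminooxy group, attached through O9, beside its methyl and amino groups. Electronic energies in the gas phase, barriers from the separated molecules; both levels on geometries from B3LYP-D3(BJ)/def2-SVP. At B3LYP/def2-SVP this step's barrier is 72.1 kcal/mol, at B3LYP-D3(BJ)/def2-SVP 65.2 kcal/mol: a move by -6.9 kcal/mol. For that change the class's median is -6.4 kcal/mol over 179 steps computed alike; eight of ten lie between -8.1 kcal/mol and -5.2 kcal/mol; this step lies inside that span. For a next step computed alike expect the barrier at B3LYP-D3(BJ)/def2-SVP within 1.7 kcal/mol of its barrier at B3LYP/def2-SVP plus the class's median: in the class itself that held for eight of ten or more of the steps. This step itself: 72.1 kcal/mol at B3LYP/def2-SVP against 65.2 kcal/mol at B3LYP-D3(BJ)/def2-SVP, 6.9 kcal/mol apart; with the median added 65.7 kcal/mol, 0.5 kcal/mol apart: within the allowance. This step belongs to the 179 steps counted.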